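`C1CCC(/[CH:7]=[CH:1]\[CH2:6][N:3]=[N+:9]=[N-:8])C1`

Let us start with what sits around the reacting atoms. On C7 we have a cyclopentyl group and one hydrogen. That ring has five carbons as drawn. C7 is double-bonded to C1, and the two substituents on that double bond are drawn cis. Next to C1 stands C6, a methylene carbon, and C6 holds the azide group through N3. Along the azide we go from N3 to the central N9, which carries the formal positive charge, and on to the terminal N8, which carries the formal negative charge. Here is the whole step on the board: `C1CCC(/[CH:7]=[CH:1]\[CH2:6][N:3]=[N+:9]=[N-:8])C1>>C1CCC([C@@H:7]([N:8]=[N+:9]=[N-:3])[CH:1]=[CH2:6])C1`.

The step drawn here, read from left to right, is a [3,3]-sigmatropic shift of an allylic azide (Winstein rearrangement).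

Reading across the arrow, N8-C7 forms and N3-C6 breaks. The C6-C1 bond rises to a double bond, and C1-C7 drops to a single bond. The same three nitrogens stay linked in one chain, but now N8 is the atom on carbon, and N3 is the terminal atom with the formal negative charge. In the product, C6 is the terminal methylene of a vinyl group on C7. C7 is a stereocentre, drawn with one defined configuration, and it holds a hydrogen, the ring, the azide and the vinyl group.

We fix our terms on the board. What follows is electronic energy at B3LYP-D3(BJ)/def2-SVP in the gas phase, with each barrier counted from the minimum at the reactant end of the path, wherever nothing else is named. And for the bonds, the bond orders are of Wiberg's kind, in the IAO basis and the charges are IAO charges.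

Now we walk the path from the reactant end. The path runs in one stage. We stop on the way up and read N8-C7 and N3-C6 there. 26% into the stretch of the path in which the bonds change, the electronic energy at B3LYP-D3(BJ)/def2-SVP in the gas phase stands at 20.2 kcal/mol above the minimum at the reactant end of the path; N8-C7 is 2.38 Å long (bond order 0.14), N3-C6 is 1.82 Å long (0.64).

Where does the transition state lie? The transition state lies at 48% of the stretch of the path in which the bonds change. How high is it? The climb comes out as a 24.7 kcal/mol barrier in electronic energy above the minimum at the reactant end of the path at B3LYP-D3(BJ)/def2-SVP in the gas phase, and right beside it stands a 26.6 kcal/mol barrier in electronic energy above the minimum at the reactant end of the path at ωB97M-V/def2-TZVP//B3LYP-D3(BJ)/def2-SVP in the gas phase. How far have N8-C7 and N3-C6 changed in bond order at that saddle point? At the transition state the two forming and breaking bonds stand, on average, at 49% of their change in bond order; under 40% counts as early and over 60% as late, so it is central; the per cent of the stretch measures something else, the place on the way.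

Beyond the transition state, we read N8-C7 and N3-C6 once more. 98% into the stretch of the path in which the bonds change, the electronic energy at B3LYP-D3(BJ)/def2-SVP in the gas phase stands at 8.8 kcal/mol above the minimum at the reactant end of the path; N8-C7 is 1.56 Å long (bond order 0.85), N3-C6 is 2.69 Å long (0.04). The path goes on beyond the point at 98% of that stretch: the energy there is still 7.4 kcal/mol above the minimum at the product end of the path. The calculation gives a reaction energy that comes to 1.4 kcal/mol in electronic energy between the minima at the two ends of the path at B3LYP-D3(BJ)/def2-SVP in the gas phase.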